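Notes to self on the ring closure of the allenyl azide `C=[C:3]=[C:1](C)[N:6]=[N+:2]=[N-:5]` to `C=[C:3]1[N:5]=[N:2][N:6]=[C:1]1C`.

Start with what sits where. C1 is one end of the allene unit. It carries a methyl group and the azide, attached through N6. C3 is the central allene carbon, double-bonded to C1 on one side and to an unlabelled terminal methylene carbon on the other. The azide chain runs N6, then N2 with the formal positive charge, then the terminal N5 with the formal negative charge. So the chain of reacting atoms is C3, C1, N6, N2, N5, and its two ends are not bonded in the reactant.

In the product they are. C3-N5 forms, and that is the only new bond; nothing breaks. The product is a five-membered ring with three nitrogens and two carbons. The methylene group stays outside the ring as a double bond on C3, and the methyl group stays on C1. The rest is a shuffle of bond orders as drawn: C1-C3 drops to a single bond, C1-N6 rises to a double bond, N2-N6 drops to a single bond. The formal charges on N2 and N5 are gone in the product. At the transition state the reacting atoms form a ring of five atoms.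

Questions to carry along the path. How long is C3-N5 at the start of the stretch where the bonds change, and what has the energy reached there? Where on that stretch does the transition state lie? How far has C3-N5 come at the top? Does the closure run through in one go? How high is the barrier?

Conventions for my own later reading: by bond order is meant the Wiberg bond order in the IAO basis, and energies are given in electronic energy at B3LYP-D3(BJ)/def2-SVP in the gas phase, unless something else is named, and a barrier is counted from the minimum at the reactant end of the path.

On the overall shape, the path runs in one stage. The thing to watch is therefore the single new contact between the central allene carbon and the terminal azide nitrogen.

Look at the gap between the two chain ends near the start of the stretch: 4% into the stretch of the path in which the bonds change, the electronic energy at B3LYP-D3(BJ)/def2-SVP in the gas phase stands at 20.2 kcal/mol above the minimum at the reactant end of the path; C3-N5 is 2.45 Å long (bond order 0.12).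

Next, the same contact at the top of the profile. As for its place, the transition state comes at 33% of the stretch of the path in which the bonds change, and judged by how far the bond changes have come, the transition state is early. At that point: 33% into the stretch of the path in which the bonds change, the electronic energy at B3LYP-D3(BJ)/def2-SVP in the gas phase stands at 27.4 kcal/mol above the minimum at the reactant end of the path; C3-N5 is 2.17 Å long (bond order 0.36).

Where along the way is the midpoint of the bond's own change? In the computed bond orders, C3-N5 reaches half of its change at 48% of the stretch of the path in which the bonds change.

That leaves the height. The path's own top corresponds to a barrier of 27.4 kcal/mol in electronic energy above the minimum at the reactant end of the path at B3LYP-D3(BJ)/def2-SVP in the gas phase. The single-point refinement on the same geometries yields a barrier of 27.2 kcal/mol in electronic energy above the minimum at the reactant end of the path at ωB97M-V/def2-TZVP//B3LYP-D3(BJ)/def2-SVP in the gas phase.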